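The ring I start from holds the six reacting atoms at the saddle point of this reaction: `COCS[C:5]([O:9][CH2:3][CH:4]=[CH2:2])=[S:7]>>COCS[C:5](=[O:9])[S:7][CH2:2][CH:4]=[CH2:3]`. Its atoms are S7, C5, O9, C3, C4 and C2, and the computed shape of that ring is a boat.

I read the left side now. C5 holds S7 by a double bond and O9 by a single bond. O9 carries the three-carbon chain C3, C4, C2, and C4 and C2 share the double bond. The third group on C5 is a sulfur that bears the methoxymethyl group, and it stays put.

Now the right side. S7 is bonded to C2, and C3 and C4 share the double bond. So S7-C2 forms and O9-C3 breaks. C5-O9 rises to a double bond, and S7-C5 drops to a single bond. C3-C4 rises to a double bond, and C4-C2 drops to a single bond.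

The step drawn here, read from left to right, is a [3,3] rearrangement of an O-allylic thiono compound to the S-allylic thiolo compound, drawn as one step.

I fix the geometry next. The saddle point and the minima on both sides were optimised at B3LYP-D3(BJ)/def2-SVP, and every other level is a single point on those geometries. Three questions stay open. How high is the barrier at the geometry's own level? How far does that number differ at each other level? What is the reaction energy at each?

The setting, unless another is named: electronic energy, B3LYP-D3(BJ)/def2-SVP, the gas phase, with a barrier measured from the reactant at its lowest located minimum.

I take the shifts one level at a time. I begin with the two levels that share a basis set. For the first of them, going from B3LYP-D3(BJ)/def2-SVP to B3LYP/6-31G(d)//B3LYP-D3(BJ)/def2-SVP, in electronic energy in the gas phase, raises the barrier, counted from the reactant at its lowest located minimum, by 1.4 kcal/mol. For the second, going from B3LYP-D3(BJ)/def2-SVP to B3LYP-D3(BJ)/6-31G(d)//B3LYP-D3(BJ)/def2-SVP, in electronic energy in the gas phase, lowers the barrier, counted from the reactant at its lowest located minimum, by 1.4 kcal/mol. Next I change both functional and basis set. Here going from B3LYP-D3(BJ)/def2-SVP to PBE0-D3(BJ)/def2-TZVP//B3LYP-D3(BJ)/def2-SVP, in electronic energy in the gas phase, raises the barrier, counted from the reactant at its lowest located minimum, by 3.1 kcal/mol. I end with the remaining level, where going from B3LYP-D3(BJ)/def2-SVP to ωB97X-D/6-311+G(d,p)//B3LYP-D3(BJ)/def2-SVP, in electronic energy in the gas phase, raises the barrier, counted from the reactant at its lowest located minimum, by 3.6 kcal/mol.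

Now I turn to the barriers themselves, in that order of levels behind the geometry's own. Level after level on the same structures (the saddle point and the minima on both sides, from B3LYP-D3(BJ)/def2-SVP), the barrier in electronic energy above the reactant at its lowest located minimum in the gas phase reads 23.2 kcal/mol at B3LYP-D3(BJ)/def2-SVP, 24.6 kcal/mol at B3LYP/6-31G(d), 21.8 kcal/mol at B3LYP-D3(BJ)/6-31G(d), 26.3 kcal/mol at PBE0-D3(BJ)/def2-TZVP and 26.8 kcal/mol at ωB97X-D/6-311+G(d,p).

The reaction energies are the last thing I need. At the geometry's own level the step has a -14.9 kcal/mol reaction energy at B3LYP-D3(BJ)/def2-SVP in the gas phase, in electronic energy, between the reactant and the product, each at its lowest located minimum. I go through the others in the same order. The first of them has a -14.8 kcal/mol reaction energy at B3LYP/6-31G(d)//B3LYP-D3(BJ)/def2-SVP in the gas phase, in electronic energy, between the reactant and the product, each at its lowest located minimum. The second has a -15.1 kcal/mol reaction energy at B3LYP-D3(BJ)/6-31G(d)//B3LYP-D3(BJ)/def2-SVP in the gas phase, in electronic energy, between the reactant and the product, each at its lowest located minimum. The third has a -16.9 kcal/mol reaction energy at PBE0-D3(BJ)/def2-TZVP//B3LYP-D3(BJ)/def2-SVP in the gas phase, in electronic energy, between the reactant and the product, each at its lowest located minimum. The fourth has a -17.4 kcal/mol reaction energy at ωB97X-D/6-311+G(d,p)//B3LYP-D3(BJ)/def2-SVP in the gas phase, in electronic energy, between the reactant and the product, each at its lowest located minimum.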